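`COC(=O)[C:9](=[CH2:1])[CH2:6][O:5][C:8](SC)=[S:2]`

A: Start with the atoms as drawn. C9 carries the methyl ester group and stands between two carbons: C1, a methylene end held by a double bond, and C6, a methylene joined to O5. O5 goes on to C8, and C8 bears a double bond to S2 and a methylthio group.

B: Write the step out.

A: As drawn, it is `COC(=O)[C:9](=[CH2:1])[CH2:6][O:5][C:8](SC)=[S:2]>>COC(=O)[C:9]([CH2:1][S:2][C:8](SC)=[O:5])=[CH2:6]`.

B: Which bonds does it touch?

A: S2-C1 forms and O5-C6 breaks. C8-O5 rises to a double bond and S2-C8 drops to a single bond. C6-C9 rises to a double bond and C9-C1 drops to a single bond. The step drawn here, read from left to right, is a concerted [3,3] rearrangement of an O-allylic thiono compound to the S-allylic thiolo compound.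

B: What would one expect from these structures alone?

A: The forecaster pictured S2, C8, O5, C6, C9 and C1 as a ring of six atoms in a boat. It expected one passage with a single transition state and no intermediate. The forecaster expected O5-C6 to be well stretched before S2 and C1 come close, since the forming carbon-sulfur bond should be long and soft and the breaking bond short.

B: And the position of the saddle point, and its height?

A: Exchanging a thiocarbonyl for a carbonyl should make the step distinctly downhill. With the forming bond long and weak, the transition state should be roughly central. The boat should suffer eclipsing and a repulsion between the lone pairs of S2 and the stacked alkene, and that repulsion should add to the barrier.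

B: On what footing do the calculated values stand?

A: Barriers are counted from the minimum at the reactant end of the path; unless something else is named they are given in electronic energy, in the gas phase, at B3LYP-D3(BJ)/def2-SVP. Bond orders are Wiberg bond orders in the IAO basis.

B: Where does the transition state lie?

A: The transition state lies at 41% of the stretch of the path in which the bonds change.

B: What do S2-C1 and O5-C6 look like there?

A: 41% into the stretch of the path in which the bonds change, the electronic energy at B3LYP-D3(BJ)/def2-SVP in the gas phase stands at 20.3 kcal/mol above the minimum at the reactant end of the path; S2-C1 is 2.48 Å long (bond order 0.38), O5-C6 is 1.83 Å long (0.47).

B: How far have those two bonds moved by that point?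

A: The blind forecast that the transition state would be central holds: the two forming and breaking bonds have made 43% of their change in bond order at the transition state, on average: by that measure (under 40% early, over 60% late) it is central; where it lies on the way, in per cent of the stretch, is another measure.

B: Do they change together or one after the other?

A: S2-C1 is half changed at 49% of the stretch of the path in which the bonds change, and O5-C6 is half changed at 43% of that stretch. The blind forecast that O5-C6 would change before S2-C1 along the path has the numbers leaning for it: they put O5-C6 ahead, though not by enough on every measure for a firm call.

B: How many stages does the path have?

A: The forecast that the path would run in one stage holds: the path runs in one stage.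

B: How high is the saddle point?

A: The calculation gives a barrier in electronic energy above the minimum at the reactant end of the path at ωB97M-V/def2-TZVP//B3LYP-D3(BJ)/def2-SVP in the gas phase that comes to 25.6 kcal/mol. Beside it stands a barrier in electronic energy above the minimum at the reactant end of the path at B3LYP-D3(BJ)/def2-SVP in the gas phase that comes to 20.3 kcal/mol. The blind forecast of 29.0 kcal/mol for the barrier in electronic energy above the minimum at the reactant end of the path at B3LYP-D3(BJ)/def2-SVP in the gas phase came out 8.7 kcal/mol too high.

B: What stands at S2-C1 and O5-C6 further along?

A: 98% into the stretch of the path in which the bonds change, the electronic energy at B3LYP-D3(BJ)/def2-SVP in the gas phase stands at 0.9 kcal/mol above the minimum at the reactant end of the path; S2-C1 is 1.96 Å long (bond order 0.90), O5-C6 is 2.44 Å long (0.04). At 98% of that stretch the path is not yet at its end: the energy there lies 15.1 kcal/mol above the minimum at the product end of the path. The step has a -14.2 kcal/mol reaction energy in electronic energy between the minima at the two ends of the path at B3LYP-D3(BJ)/def2-SVP in the gas phase.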